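Start with the groups you can read off the drawing in `N[NH:3][C:6](=[CH2:8])[CH2:4]O>>N[NH2+:3][C:6](=[CH2:8])[CH-:4]O`: a hydroxyl group sits on C4, an amino group sits on N3, and C6, the carbon between them, carries the methylene end C8 through a double bond. The bonds that change in this step: a hydrogen-nitrogen bond forms and a carbon-hydrogen bond breaks; the members of its class, steps that start from one molecule, drawn from two public data sets and recomputed here, share this pattern. Of a structure only the changing bonds, and which of them have an atom in common, decide on membership; 9 non-hydrogen atoms is the largest member's size. What is your reactant, `[CH2:8]=[C:6]([CH2:4]O)[NH:3]N`? It is a chain of three carbons, C8, C6 and C4, with the hydroxyl group at one end and two linked nitrogens on the middle carbon. Which hydrogen takes part? C4 holds two hydrogens as drawn, and H4 is the one that leaves. Where does it go? To N3, the nitrogen bonded to C6, which holds one hydrogen in the reactant; the terminal amino nitrogen takes none. Both changes, N3-H4 forming and C4-H4 breaking, belong to this one step. What is new in the product, `[CH2:8]=[C:6]([CH-:4]O)[NH2+:3]N`? N3 now bears two hydrogens and a formal positive charge, and C4 bears one hydrogen and a formal negative charge. On geometries from B3LYP-D3(BJ)/def2-SVP throughout: electronic energies in the gas phase, with barriers from the minimum at the reactant end of the path. 71.6 kcal/mol at B3LYP/def2-SVP, 71.1 kcal/mol at B3LYP-D3(BJ)/def2-SVP: this step's barrier moves by -0.5 kcal/mol between the two. The class's own record, 223 steps computed alike: a median move of -0.2 kcal/mol, eight of ten from -0.6 kcal/mol to +0.2 kcal/mol: this step lies inside that span. A small median move, -0.2 kcal/mol: the allowance is what to mind; take the barrier at B3LYP/def2-SVP of a next step computed alike and add the median of its class; the barrier at B3LYP-D3(BJ)/def2-SVP should lie within 0.4 kcal/mol of that: of the steps counted, eight of ten or more bear that out. With nothing added this step's barriers at B3LYP/def2-SVP and at B3LYP-D3(BJ)/def2-SVP lie 0.5 kcal/mol apart; the sum with the median, 71.4 kcal/mol, is 0.3 kcal/mol off, within the allowance. This step belongs to the 223 steps counted.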